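`C[N:8]=[N+:6]=[N-:4].S=[C:1]=[N:9]c1ccccc1`

Exam question: trace the step below, from the two partners to the new ring, bond by bond, and state where its transition state lies.

A methyl group sits on N8 of `C[N:8]=[N+:6]=[N-:4]`, and N6 stands between N8 and the terminal N4. As drawn, N6 carries a positive formal charge and N4 a negative one. A phenyl group sits on N9 of `S=[C:1]=[N:9]c1ccccc1`, and C1, the neighbour of N9, carries the sulfur through a double bond. The reaction as drawn is `C[N:8]=[N+:6]=[N-:4].S=[C:1]=[N:9]c1ccccc1>>C[n:8]1[n:6][n:4][n:9](-c2ccccc2)[c:1]1=S`.

Two bonds form: N8-C1 and N4-N9. The chain of the azide brings three ring atoms, N8, N6 and N4, and the isothiocyanate brings C1 and N9, so a five-membered ring closes. In `C[n:8]1[n:6][n:4][n:9](-c2ccccc2)[c:1]1=S` the methyl group stays on N8, the phenyl group stays on N9, and C1 keeps its sulfur through a double bond. C1-N9 drops to a single bond, and so does N8-N6. Neither N6 nor N4 carries a group.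

As drawn, from left to right, this step is a 1,3-dipolar cycloaddition of an organic azide to an isothiocyanate. This way round at the carbon-nitrogen double bond is one of several ways in which these two partners could add: at either double bond of the isothiocyanate group, and either way round at each; calculation alone does not settle which way such partners take in an experiment.

For the path itself we turn to the calculation. The level is B3LYP-D3(BJ)/def2-SVP in the gas phase, the energies are given in electronic energy and a barrier is counted from the complex of the two partners, unless something else is named. The bond orders are of Wiberg's kind, in the IAO basis. The path has a single stage.

The pairs of atoms to look at are N8 with C1 and N4 with N9. 3% into the stretch of the path in which the bonds change, the electronic energy at B3LYP-D3(BJ)/def2-SVP in the gas phase stands at 14.1 kcal/mol above the complex of the two partners; N8-C1 is 2.29 Å long (bond order 0.12), N4-N9 is 2.90 Å long (0.01).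

Where does the transition state lie? 42% of the stretch of the path in which the bonds change lies before the transition state. How far have the bond changes come there? Judged by how far the bond changes have come at the transition state, 31% on average (under 40% early, over 60% late), the transition state is early; the per cent of the stretch says where it lies on the way, which is another measure.

How high is this saddle point? The calculation gives a 23.6 kcal/mol barrier at B3LYP-D3(BJ)/def2-SVP in the gas phase, in electronic energy, above the complex of the two partners. Beside it stands a 25.3 kcal/mol barrier at ωB97M-V/def2-TZVP//B3LYP-D3(BJ)/def2-SVP in the gas phase, in electronic energy, above the complex of the two partners.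

Which of the two new bonds has come further at that saddle point? At the transition state, N8-C1 is further along than N4-N9. Do the two bonds change together or one after the other? Along the path N4-N9 lags behind N8-C1. Where does each of them reach the midpoint of its change? N8-C1 reaches half of its change at 42% of the stretch of the path in which the bonds change, and N4-N9 reaches half of its change at 69% of that stretch.

Look again at N8 with C1 and at N4 with N9. 74% into the stretch of the path in which the bonds change, the electronic energy at B3LYP-D3(BJ)/def2-SVP in the gas phase stands at 8.7 kcal/mol above the complex of the two partners; N8-C1 is 1.46 Å long (bond order 0.99), N4-N9 is 1.93 Å long (0.66).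

From the point at 74% of that stretch the energy has 32.1 kcal/mol yet to fall to the minimum at the product end of the path. For the whole step, the calculation finds a reaction energy of -23.4 kcal/mol at B3LYP-D3(BJ)/def2-SVP in the gas phase, in electronic energy, between the minima at the two ends of the path.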